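`Cl[C:3]#[N+:6][O-:8].COC(=O)[C:2]1=[CH:7]CCC1=O`

Let us start with the bonds. C3-C7 forms, and O8-C2 forms. Those are the two new links, and no bond is drawn as breaking outright. Now look at who brings what. One partner is `Cl[C:3]#[N+:6][O-:8]`: a chlorine on C3, then N6 with a formal positive charge, then O8 with a formal negative charge, three atoms in a row. The other partner is `COC(=O)[C:2]1=[CH:7]CCC1=O`, a five-membered carbon ring with a ketone in it. C2 carries the methyl ester group and sits next to the ketone carbon. C7 carries a hydrogen.

What comes out? The product is `COC(=O)[C@@:2]12C(=O)CC[C@@H:7]1[C:3](Cl)=[N:6][O:8]2`. In it C3-N6 drops to a double bond, and C7-C2 drops to a single bond. C3, N6, O8, C2 and C7 are joined in a new ring, fused to the old carbon ring along C7-C2. At the transition state the reacting atoms form a ring of five atoms, and a carbonyl group conjugated with the reacting C7-C2 double bond is s-cis to that bond.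

So you have two new bonds and one ring to close. What is still open? Three things. Where on the path does the transition state lie? How high is it? And do the two new bonds change together, or one after the other?

Two conventions are needed for this walk. On bonding, the bond orders are of Wiberg's kind, in the IAO basis. On energies, unless something else is named, an energy here is an electronic energy at B3LYP-D3(BJ)/def2-SVP in the gas phase, and a barrier is counted from the complex of the two partners.

Take position and height as a pair. On position, the transition state lies at 26% of the stretch of the path in which the bonds change. On height, the path's own top gives a barrier of 8.7 kcal/mol in electronic energy above the complex of the two partners at B3LYP-D3(BJ)/def2-SVP in the gas phase. A second calculation on the same geometries gives a barrier of 12.0 kcal/mol in electronic energy above the complex of the two partners at ωB97M-V/def2-TZVP//B3LYP-D3(BJ)/def2-SVP in the gas phase.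

Now walk on past the top and stop near the middle of the stretch. What do you look at there? Look at the two distances, carbon to carbon and oxygen to carbon, and at the bond order that goes with each. The calculation finds that at 52% of the stretch of the path in which the bonds change the electronic energy at B3LYP-D3(BJ)/def2-SVP in the gas phase is 0.8 kcal/mol below the complex of the two partners, with C3-C7 at 1.79 Å (bond order 0.72), O8-C2 at 2.26 Å (0.37).

You have both bonds side by side in one structure now, and the question of sequence is on the table. Along the whole stretch, along the path C3-C7 changes before O8-C2.

One stop is left, close to the product end. Look again at the same two distances and their bond orders, and look at where the energy stands against the complex. In the computed path, at 97% of the stretch of the path in which the bonds change the electronic energy at B3LYP-D3(BJ)/def2-SVP in the gas phase is 31.4 kcal/mol below the complex of the two partners, with C3-C7 at 1.52 Å (bond order 0.97), O8-C2 at 1.61 Å (0.81).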